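`FC(F)[C:1]#[N+:7][S-:8].CN(c1ccccc1)[C:5]#[N:3]>>CN(c1ccccc1)[c:5]1[s:8][n:7][c:1](C(F)F)[n:3]1`

`[CH:1]#[N+:7][S-:8].CN(c1ccccc1)[C:5]#[N:3]>>CN(c1ccccc1)[c:5]1[s:8][n:7][cH:1][n:3]1`

The two reactions shown share their class: either one, taken from left to right as drawn, is a 1,3-dipolar cycloaddition of a nitrile sulfide to a cyano group.

A single substituent separates the two reactions: the difluoromethyl member bears a difluoromethyl group on C1, and the hydrogen member bears a hydrogen atom at that position. The left-hand side of each reaction holds two separate molecules. In the nitrile sulfide, the atoms C1, N7 and S8 form a chain, with a triple bond joining C1 to N7, a formal positive charge on N7 and a formal negative charge on S8. In the cyano partner, C5 is triple-bonded to N3 and also carries a nitrogen atom bearing a methyl group and a phenyl ring. The right-hand side of each reaction holds one molecule with a five-membered ring. Its ring atoms run from S8 to N7, C1, N3 and C5, and C5 closes the ring back to S8. Two bonds are new: C1-N3 forms and S8-C5 forms. No pair of bonded atoms comes apart, but the two triple bonds of the left-hand side, between C1 and N7 and between N3 and C5, are gone as triple bonds, and both atom pairs remain bonded within the ring. The formal charges on N7 and S8 are absent from the right-hand side. The changed group stands directly on an atom whose bonds change, C1, on both sides: on the left-hand side this is the carbon triple-bonded to N7, and on the right-hand side it is the ring carbon between N7 and N3.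

The level B3LYP-D3(BJ)/def2-SVP and electronic energy are common to the four reaction energies; in the solvent model no structure is relaxed again: reactants and products stand as optimised in the gas phase; both reaction energies are defined alike: the difference between the separate, relaxed molecules of the two sides, with the left-hand side subtracted; lower means more negative or less positive, and a lower member is named only where the two differ by more than 1.0 kcal/mol.

In the gas phase the difluoromethyl member shows a reaction energy of -65.4 kcal/mol, the hydrogen member one of -61.4 kcal/mol: the difluoromethyl member is lower in reaction energy by 4.0 kcal/mol.

For the reaction energy in a conductor-like polarizable continuum model of acetonitrile the calculation returns -61.2 kcal/mol for the difluoromethyl member and -55.3 kcal/mol for the hydrogen member; the difference comes to 5.9 kcal/mol, and the lower value belongs to the difluoromethyl member.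

The hydrogen member's reaction energy less the difluoromethyl member's equals the energy of an exchange on paper, in which the hydrogen member's reaction runs forwards and the difluoromethyl member's backwards.

The difluoromethyl member's reaction energy shifts by +4.2 kcal/mol between the gas phase and the conductor-like model of acetonitrile; the hydrogen member's shifts by +6.1 kcal/mol; with its sign, the difference is +4.0 kcal/mol before and +5.9 kcal/mol after the change, 1.9 kcal/mol apart.

From 30 reactions of this class 40 pairs were formed and counted: a reaction energy shifts by 4.6 kcal/mol in the median, a difference by 1.5 kcal/mol (sizes only); eight in ten differences change by 3.1 kcal/mol at most; a lower member can be named in the gas phase in 32 pairs: in the conductor-like model of acetonitrile the same member is lower in 29, the other in none, and the call is too close in 3; this pair was itself counted.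

Looking ahead to the next pair of this class, the difference in the gas phase is kept as the estimate in the conductor-like model of acetonitrile, with 3.1 kcal/mol either way covering eight cases out of ten; the lower member stays the lower in 29 of 32 pairs that can be ranked; for a single reaction energy the median shift is 4.6 kcal/mol, two times the difference's 1.5 kcal/mol or more; the counts compare one setting with the other and give no verdict on the continuum model.

Carried over unchanged, this pair's difference would be off by 1.9 kcal/mol, within the 3.1 kcal/mol allowed; the ranking is the same both times: the difluoromethyl member lies lower in the gas phase and in the conductor-like model of acetonitrile.

How often such an estimate holds was counted on some computed cases of the class; for further cases it may hold less often.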